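`C/[N+:7]([CH2-:5])=[CH:2]/C#N.CS(=O)(=O)/[CH:9]=[CH:8]/C>>CS(=O)(=O)[C@H:9]1[C@@H:2](C#N)[N:7](C)[CH2:5][C@@H:8]1C`

`C/[N+:7]([CH2-:5])=[CH:2]/C#N.C/[CH:8]=[CH:9]/C=O>>C[N:7]1[CH2:5][C@@H:8](C)[C@H:9](C=O)[C@@H:2]1C#N`

Taken from left to right as drawn, the one reaction is a 1,3-dipolar cycloaddition of an azomethine ylide to an alkene and so is the other.

One group changes between the two drawings: the methylsulfonyl member has a methylsulfonyl group on C9 where the formyl member has a formyl group. On the left-hand side of each stand two molecules. The azomethine ylide is common to both members: a methylene end, C5, sits on N7, which bears a methyl group and a double bond to C2, and C2 carries a cyano group. C5 has the negative formal charge and N7 the positive one. Its partner is an alkene with a double bond between C8 and C9, a methyl group on C8 and the varied group on C9. On the right-hand side of each stands one uncharged molecule, a five-membered ring of N7, C2, C9, C8 and C5. Two bonds are new there: C2-C9 and C5-C8. C9-C8 drops to a single bond. The carbon-nitrogen double bond of the ylide is gone as well, a single bond in the ring. The varied group sits directly on C9, an atom of a new bond, on both sides: on the left on an alkene carbon, on the right on the ring carbon between C2 and C8.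

The four numbers rest on the structures optimised in the gas phase; both reaction energies are defined alike: the difference between the separate, relaxed molecules of the two sides, with the left-hand side subtracted; only the medium changes; the reaction energies stay electronic and at B3LYP-D3(BJ)/def2-SVP; a difference of 1.0 kcal/mol or less is too close to call; above that, the lower reaction energy is the more negative or less positive one.

For the reaction energy in the gas phase the calculation returns -58.5 kcal/mol for the methylsulfonyl member and -50.6 kcal/mol for the formyl member, so that the methylsulfonyl member lies 7.9 kcal/mol lower.

The methylsulfonyl member has a reaction energy of -51.1 kcal/mol in a conductor-like polarizable continuum model of acetonitrile, the formyl member one of -44.5 kcal/mol; the two differ by 6.6 kcal/mol, with the methylsulfonyl member the lower.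

The difference, the formyl member's reaction energy less the methylsulfonyl member's, is itself a reaction energy: that of a formal exchange, the formyl member's reaction run forwards and the methylsulfonyl member's run backwards.

On going from the gas phase to the conductor-like model of acetonitrile the reaction energy of the methylsulfonyl member shifts by +7.4 kcal/mol, the one of the formyl member by +6.1 kcal/mol; with its sign, the difference is +7.9 kcal/mol before and +6.6 kcal/mol after the change, 1.3 kcal/mol apart.

From 354 reactions of this class 381 pairs were formed and counted: the median sizes are 4.3 kcal/mol for the shift of a reaction energy and 0.5 kcal/mol for the change of a difference; in eight pairs out of ten the change stays at 1.0 kcal/mol or less; a lower member can be named in the gas phase in 298 pairs: in the conductor-like model of acetonitrile the same member is lower in 280, the other in none, and the call is too close in 18; this pair is part of that count.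

For one more pair from the class, take the difference in the conductor-like model of acetonitrile to be its value in the gas phase: within 1.0 kcal/mol of that value eight times out of ten; of the 298 ranked pairs the ranking survives in 280; single reaction energies are shifted at least twice as much, 4.3 kcal/mol against 0.5 kcal/mol in the median; the counts compare one setting with the other and give no verdict on the continuum model.

This pair's own difference changes by 1.3 kcal/mol between the two settings, outside the rule's 1.0 kcal/mol; and the methylsulfonyl member keeps the lower reaction energy from the gas phase to the conductor-like model of acetonitrile.

How often such an estimate holds was counted on some computed cases of the class; for further cases it may hold less often.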